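The forecaster thought of one atom on seeing `CC[CH2:9][C:4]1([Se@@:2](C)=[O:1])CCCC1>>CC[CH:9]=[C:4]1CCCC1.C[Se:2][OH:1]`: the oxygen O1 should act as an internal base and reach over to H9 on C9.

As drawn, from left to right, this step is a selenoxide syn elimination.

Read the drawing with me before you go any further. The ring of the reactant has five carbons. Se2 is bonded to C4, a member of that ring, and Se2 also carries a methyl group and O1. C4 bears the chain as well, and C9 is the chain carbon joined directly to C4. C9 carries H9, and an ethyl group completes the chain. Now look across the arrow. H9-O1 forms, H9-C9 breaks, C4-Se2 breaks, Se2-O1 drops to a single bond, and C9-C4 rises to a double bond. On the right you find the ring with its new double bond to C9, and a selenium compound with the methyl group on Se2 and the former H9 on O1.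

What would all this mean for the bonds at the transition state? The forecaster reasoned that the soft carbon-selenium bond would have to stretch clearly beyond its normal single-bond value before the cyclic array closed enough for the hydrogen to move. And the hydrogen? H9-C9 should be only modestly stretched at that point. The forecaster assumed that the energy released over the step would pull the transition state toward the reactant side in the hydrogen transfer. The forecaster concluded that the transition state would be central, with the selenium bond breaking well on and the hydrogen transfer incomplete. How high would the barrier be? The forecaster argued that the soft selenium leaving group, the tertiary carbon and the substituted alkene would all lower the cost.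

Now turn to the optimised structures, and take the carbon-selenium bond to begin with. You start from C4-Se2 at 2.05 Å at the reactant end of the path. The saddle point has C4-Se2 at 2.62 Å at the transition state. The forecast of 2.35 Å for C4-Se2 was 0.27 Å too short.

What about the hydrogen on C9? Here you start from H9-C9 at 1.10 Å at the reactant end of the path. The saddle point shows H9-C9 at 1.26 Å at the transition state. The forecast of 1.32 Å for H9-C9 was 0.06 Å too long, which counts as a hit.

For the bond that forms, the saddle point has H9-O1 at 1.37 Å, to be set beside H9-O1 at 0.98 Å at the product end of the path.

To move from distances to bonding, you need one convention: the charges are IAO charges and the bond orders are of Wiberg's kind, in the IAO basis, at B3LYP-D3(BJ)/def2-SVP. So how far has each bond come? H9-O1 stands at 41% of its change in bond order at the transition state, and H9-C9 stands at 43% of its change in bond order. At the transition state, H9-C9 and H9-O1 are about equally far along. For the selenium bond, C4-Se2 stands at 53% of its change in bond order at the transition state. The bond order of H9-C9 at the transition state, 0.56, is larger than that of C4-Se2, 0.37. The saddle point also holds a bond order of 0.33 for H9-O1 at the transition state and a bond order of 1.28 for C9-C4. The three forming and breaking bonds have made 45% of their change in bond order on average, with a synchronicity of 0.92 at the transition state. The blind forecast that the transition state would be central holds: the saddle point is central.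

Does the path pause anywhere on the way? The path has a single stage.

Where does the charge go? Compare Se2 with a charge of 1.03 e at the reactant end of the path with Se2 with a charge of 0.64 e at the transition state. Then do the same for the oxygen, with O1 with a charge of -0.88 e at the reactant end of the path and O1 with a charge of -0.74 e at the transition state. The ring carbon completes the set, with C4 with a charge of -0.08 e at the reactant end of the path and C4 with a charge of 0.06 e at the transition state.

That leaves the energy, and you need its terms before any value: what follows is electronic energy at ωB97M-V/def2-TZVP on geometries from B3LYP-D3(BJ)/def2-SVP in the gas phase, with each barrier counted from the minimum at the reactant end of the path, wherever nothing else is named. For the whole step, the calculation gives a -7.2 kcal/mol reaction energy at ωB97M-V/def2-TZVP//B3LYP-D3(BJ)/def2-SVP in the gas phase, in electronic energy, between the minima at the two ends of the path.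

And the climb to the saddle point? It comes out as a 24.9 kcal/mol barrier at ωB97M-V/def2-TZVP//B3LYP-D3(BJ)/def2-SVP in the gas phase, in electronic energy, above the minimum at the reactant end of the path. The blind forecast of 19.0 kcal/mol for the barrier in electronic energy above the minimum at the reactant end of the path at ωB97M-V/def2-TZVP//B3LYP-D3(BJ)/def2-SVP in the gas phase was 5.9 kcal/mol too low.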